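Student: Which bonds have to be made and broken in this reaction: `[F:1][C:4][F:3].COC(OC)[C:6]#[C:2]c1ccccc1>>COC(OC)[C:6]1=[C:2](c2ccccc2)[C@@:4]1([F:1])[F:3]`?

Tutor: C4-C6 and C4-C2 are the two bonds to be made. Nothing breaks as drawn, and C6-C2 drops to a double bond. As drawn, from left to right, this step is an addition of a singlet carbene to an alkyne (a cyclopropene forms).

Start with the molecule on the left, `[F:1][C:4][F:3]`, which is difluorocarbene. It has a single carbon, C4, and two fluorine atoms, F1 and F3, are bonded to it. C4 bears nothing else: it has two single bonds, and no hydrogen stands on it.

The molecule on the right, `COC([C:6]#[C:2]c1ccccc1)OC`, is an alkyne whose two ends carry different groups. C2, at one end of the triple bond, bears a phenyl ring directly. C6, at the other end, bears a carbon that holds one hydrogen and two methoxy groups, which makes that carbon a dimethyl acetal centre. Neither alkyne carbon bears a hydrogen. Each methoxy oxygen stands between the acetal carbon and a methyl group, and none of these bonds appears among those that change.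

What is new in the product, `COC(OC)[C:6]1=[C:2](c2ccccc2)[C:4]1([F:1])[F:3]`, is a three-membered ring of C2, C4 and C6, with a double bond inside it. C4 is now a ring carbon with four single bonds, and it bears F1 and F3 as its two substituents outside the ring. C2 bears the phenyl ring, and C6 bears the acetal carbon.

Gas phase, electronic energies, barriers from the complex of the two partners; the geometries come from B3LYP-D3(BJ)/def2-SVP. Counted from the separated molecules this step's barrier at B3LYP-D3(BJ)/def2-SVP is negative, -1.5 kcal/mol: the two first bind to a complex 5.5 kcal/mol below them, and the saddle point still lies below where they started; so the barriers here count from that complex. Keep basis-set superposition in mind: with a double-zeta basis, partners that sit close use each other's basis functions, so the complex and the saddle point both come out a few kcal/mol too low relative to the separated molecules. +0.1 kcal/mol: by so much this step's barrier moves from B3LYP-D3(BJ)/def2-SVP, 4.0 kcal/mol, to B3LYP-D3(BJ)/def2-TZVP, 4.1 kcal/mol. Over 111 steps of the class, computed alike, that change has a median of +0.6 kcal/mol; its middle eight tenths run from 0.0 kcal/mol to +1.1 kcal/mol: this step lies inside that span. In eight of ten or more of these steps the class's median, added to the barrier at B3LYP-D3(BJ)/def2-SVP, gave the barrier at B3LYP-D3(BJ)/def2-TZVP to within 0.6 kcal/mol: on a next step of the class computed alike allow for that much. For this step the sum is 4.6 kcal/mol and the barrier at B3LYP-D3(BJ)/def2-TZVP 4.1 kcal/mol: 0.5 kcal/mol apart, within the allowance; taken as it is, the barrier at B3LYP-D3(BJ)/def2-SVP misses that at B3LYP-D3(BJ)/def2-TZVP by 0.1 kcal/mol; this step is one of the 111 steps counted.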